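`FC(F)(F)[C:6]([CH:3]=[CH2:4])=[CH2:8].CO/[CH:5]=[CH:9]/[N+](=O)[O-]`

Two bonds have to be made and four others change their order: C4-C5 forms, C8-C9 forms, C5-C9 drops to a single bond, C4-C3 drops to a single bond, C6-C8 drops to a single bond, and C3-C6 rises to a double bond. Every labelled atom is a carbon. One molecule is `FC(F)(F)[C:6]([CH:3]=[CH2:4])=[CH2:8]`, an open-chain diene whose four carbons run C8, C6, C3, C4. Its double bonds are drawn between C6 and C8 and between C3 and C4. C8 and C4 are methylene ends, C3 carries one hydrogen, and C6 carries the trifluoromethyl group and no hydrogen. That group therefore stands on an inner carbon of the diene, next to the methylene end C8. The other molecule is `CO/[CH:5]=[CH:9]/[N+](=O)[O-]`, an alkene whose double bond lies between C5 and C9, with one hydrogen on each of these carbons. C5 carries a methoxy group through its oxygen, and C9 carries a nitro group through its nitrogen. The two groups are drawn trans to each other, so both alkene carbons bear a group directly. As drawn, the methylene end C4 joins the methoxy-bearing carbon C5, and the methylene end C8 joins the nitro-bearing carbon C9. At the transition state the reacting atoms form a ring of six atoms, and its shape is exo. The product is `CO[C@@H:5]1[CH2:4][CH:3]=[C:6](C(F)(F)F)[CH2:8][C@H:9]1[N+](=O)[O-]`, a cyclohexene. Its ring of six carbons reads C5, C4, C3, C6, C8, C9, with the double bond now between C3 and C6. The trifluoromethyl group stays on C6, which is now an alkene carbon of the ring. The methoxy group stays on C5 and the nitro group on C9; these are neighbouring ring carbons, and both are drawn as stereocentres. C4 and C8 are now ring methylene groups, and C8 alone separates the trifluoromethyl-bearing C6 from the nitro-bearing C9.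

As drawn, this reaction is a Diels-Alder reaction; a card of that class is counted over 50 such reactions that we have computed ourselves, each with a path that joins its two ends; all of them are computed here along the path that puts the dienophile's carbonyl, cyano or nitro group exo (away from the diene's inner carbons) and places the carbon that bears it 1,3 to the diene's substituted carbon on the new ring, and pair a 2-substituted open-chain diene with an (E)-1,2-disubstituted alkene. The level is ωB97M-V/def2-TZVP//B3LYP-D3(BJ)/def2-SVP in the gas phase, the energies are electronic, and a barrier counts from the separated molecules. The card's barriers have a median of 19.4 kcal/mol; eight of ten lie between 16.4 kcal/mol and 24.2 kcal/mol. How far such an estimate carries, the members show: left out in turn and given the median of the others, they are missed by 2.6 kcal/mol on the mean; for 54% of them the estimate lies within two kcal/mol. This reaction's own estimate, made without it, is 19.3 kcal/mol. The calculation gives a barrier of 20.9 kcal/mol. That lies inside the span of the card's middle eight tenths. The estimate missed by 1.6 kcal/mol, too low; that is smaller than the card's mean error of 2.6 kcal/mol. At the saddle point, for C4-C5 the card's middle eight tenths run from 2.07 Å to 2.18 Å, the card's estimate is 2.13 Å, the calculated length 2.18 Å; for C8-C9 the card's middle eight tenths run from 2.26 Å to 2.47 Å, the card's estimate is 2.38 Å, the calculated length 2.23 Å. The saddle point is early, judged by how far the bond changes have come.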